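Notes for later, reading the groups off the drawn reaction: `CC[C:4](=[CH2:8])[CH2:1][S@+:3](C)[CH2-:6]>>CC[C:4]([CH2:8][CH2:6][S:3]C)=[CH2:1]`. C4 is the alkene carbon that carries the substituents: an ethyl group, the methylene C1, and a double bond to the terminal methylene C8. C1 links C4 to sulfur. S3 bears the formal positive charge and has three carbons on it: C1, a methyl group and C6. C6 is a methylene carbon with the formal negative charge, so the two charges sit on neighbouring atoms and the molecule as a whole is neutral. C8 and C6 are both methylene ends, each with two hydrogens. As drawn, from left to right, this step is a [2,3]-sigmatropic rearrangement of an allylic sulfonium or ammonium ylide. Now the bonds, with their labels. C8-C6 forms, joining the negatively charged carbon to the alkene terminus. C1-S3 breaks, which takes the allylic carbon off sulfur. C4-C1 rises to a double bond, and C8-C4 drops to a single bond. S3-C6 is drawn single on both sides of the arrow. The ethyl group on C4 and the methyl group on S3 take part in none of these bond changes. At the saddle point the reacting atoms C4, C1, S3, C6 and C8 form a ring of five atoms. The product `[CH2:1]=[C:4](CC)[CH2:8][CH2:6][S:3]C` is a neutral sulfide with formal charges gone: C1 is now a terminal methylene double-bonded to C4, C8 is a methylene joined to C4 and C6, and S3 carries the methyl group and C6. Both barriers are electronic energies in the gas phase, counted from the reactant at its lowest located minimum, on geometries from B3LYP-D3(BJ)/def2-SVP. At M06-2X/def2-TZVP this step's barrier is 7.1 kcal/mol, at ωB97M-V/def2-TZVP 8.1 kcal/mol: a move by +1.0 kcal/mol. The 31 steps of its class computed alike show +1.0 kcal/mol in the median for that change, eight of ten between +0.5 kcal/mol and +1.5 kcal/mol: this step lies inside that span. What to allow for on a next step of this class computed alike: 0.5 kcal/mol around the barrier at M06-2X/def2-TZVP with the class's median added, as in eight of ten or more of these steps. On this step itself 7.1 kcal/mol with the median added gives 8.1 kcal/mol, 0.0 kcal/mol from the 8.1 kcal/mol at ωB97M-V/def2-TZVP: within that allowance; taken as it is, the barrier at M06-2X/def2-TZVP misses that at ωB97M-V/def2-TZVP by 1.0 kcal/mol; this step is itself among the 31 steps counted.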